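Take the reaction as drawn and read it with me: `[CH:6]#[N+:7][CH2-:3].CS(=O)(=O)[C:5](C)=[CH2:2]>>CS(=O)(=O)[C@@:5]1(C)[CH:6]=[N:7][CH2:3][CH2:2]1`.

What sits on the reacting atoms? Start with the left-hand partner, a chain of three heavy atoms. C6 carries one hydrogen and a triple bond to N7. N7 bears a formal plus charge and has no hydrogen. C3 carries two hydrogens and a formal minus charge. There are no other groups on this partner.

Now the right-hand partner, an alkene. C2 is a plain methylene end. C5, across the double bond from it, holds two groups: a methyl group and a methylsulfonyl group, bound through sulfur. Two oxygens and a further methyl group sit on that sulfur, and none of the bonds at sulfur changes in this step.

What joins to what? The product tells you. Its ring has five atoms: go round from C5 to C6, on to N7, then C3, then C2, and back to C5. So C6-C5 forms and C3-C2 forms. Each end of the three-atom chain takes one alkene carbon: the end with one hydrogen goes to the carbon with the two groups, and the end with two hydrogens goes to the methylene end. How many new bonds is that? Two, in the same step. C5-C2 drops to a single bond.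

And the atoms in between? N7 now stands in the ring with a double bond to C6, and C6 keeps its hydrogen. The two formal charges are gone from the drawing. C3 and C2 are neighbouring methylene groups in the ring. C5 has four different substituents: the methyl group, the methylsulfonyl group, C6 and C2. The product is drawn with one configuration at that centre.

Each number in a solvent rests on single points at the gas-phase geometries, in electronic energy at B3LYP-D3(BJ)/def2-SVP, and is set against the gas phase; the barrier is counted from the complex of the two partners; up to 0.5 kcal/mol counts as about the same. The calculation gives a barrier of 5.4 kcal/mol in the gas phase. In kcal/mol, acetonitrile moves the barrier down 0.3 in the conductor-like model and 0.0 in SMD, toluene down 0.2 and down 0.5: none by more than 0.5, so all four count as about the same as in the gas phase. The charges are IAO charges. The labelled atoms are C6, N7 and C3 of the three-atom partner and C5 and C2 of the alkene, and at them C6-C5 and C3-C2 form and C5-C2 drops to a single bond. The labelled atoms bear about as much charge, whatever its sign, at the transition state as at the reactant end of the path: within 0.10 e. Of every 100 of the 8,461 steps computed alike whose labelled atoms bear about as much charge, signs aside, at the transition state, within 0.10 e, acetonitrile in the conductor-like model lowers the barrier in 54, leaves it about the same in 33 and raises it in 13: this step is one of the 33 with about the same barrier; in SMD acetonitrile leaves this step's barrier about the same.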